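The bonds to be made and broken, by atom label, come from this drawing: `C=CC[N:7]=[N+:5]=[N-:4].C[C:2](C(=O)C(F)(F)F)=[CH2:3]>>C=CC[N:7]1[N:5]=[N:4][C@@:2](C)(C(=O)C(F)(F)F)[CH2:3]1`. As drawn, from left to right, this step is a 1,3-dipolar cycloaddition of an azide to an alkene.

The new bonds are N7-C3 and N4-C2, and each joins a nitrogen of one molecule to a carbon of the other. No bond comes apart completely. What goes is one bond out of each of two double bonds: N7-N5 drops to a single bond, and C3-C2 drops to a single bond.

On the left stands allyl azide, `C=CC[N:7]=[N+:5]=[N-:4]`. Its three nitrogens form an open chain: N7 carries the allyl group, N5 in the middle carries the formal plus charge, and N4 at the end carries the formal minus charge. Its partner, `[CH2:3]=[C:2](C)C(=O)C(F)(F)F`, is a ketone with a trifluoromethyl group on one side of the carbonyl carbon and an alkene carbon on the other. That alkene carbon is C2, which also carries a methyl group; C3 is the bare methylene end of the double bond.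

On the right stands a single molecule, `C=CC[N:7]1[CH2:3][C@:2](C)(C(=O)C(F)(F)F)[N:4]=[N:5]1`, with no formal charges. It holds a ring of five atoms, running N7, N5, N4, C2, C3 and back to N7. The double bond of the ring lies between N5 and N4. N7 has three neighbours: the methylene carbon of the allyl group, N5 and C3. C2 carries four different groups: N4, C3, the methyl group and the trifluoroacetyl group. It is a stereocentre, and the drawing gives one configuration at it.

One set of geometries, optimised at B3LYP-D3(BJ)/def2-SVP, serves both levels; electronic energies in the gas phase are used throughout; each reaction energy is taken between the separate, relaxed molecules of the two sides. From B3LYP-D3(BJ)/def2-SVP to ωB97M-V/def2-TZVP this step's reaction energy goes from -25.9 kcal/mol to -27.2 kcal/mol; the shift is -1.3 kcal/mol. Among the 636 steps counted for this class, the median shift is -2.8 kcal/mol and eight of ten fall between -3.9 kcal/mol and -1.6 kcal/mol; this step is among those counted and lies over that span. For a further step in this class, take 2.8 kcal/mol off its reaction energy at B3LYP-D3(BJ)/def2-SVP to estimate the one at ωB97M-V/def2-TZVP, allowing 1.2 kcal/mol, that span's farthest reach from its median; what the margin covers is the shift's spread among the counted steps, not the error of either level. This step by the rule: -25.9 kcal/mol less 2.8 kcal/mol comes to -28.7 kcal/mol; the value computed at ωB97M-V/def2-TZVP is -27.2 kcal/mol; the difference, 1.5 kcal/mol, is outside the margin.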